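Let us put the reactant on the board, `C=[C:5]([CH:3]=O)/[C:4](O)=[CH:7]\N`, and read what sits on the reacting atoms. C5 carries a terminal methylene group and the formyl carbon C3. Its neighbour C4 bears the hydroxyl group. C4 is drawn with a double bond to C7, and C7 bears the amino group and one hydrogen.

Now the two products. Channel 1 gives `C=[C:5]=[C:4](O)[C@@H:7](N)[CH:3]=O`, and channel 2 gives `C=[C:5]=[C:4](O)[CH:7](N)[CH:3]=O`. In both, the formyl carbon sits on C7. So the bond list is common to both channels: C3-C7 forms, C5-C3 breaks, C4-C5 rises to a double bond, and C4-C7 drops to a single bond. The four atoms C3, C5, C4 and C7 form a ring of four at each saddle point. As drawn, the two products differ in one thing: channel 1 writes a configuration at C7, and channel 2 writes none. But the two channels are one and the same reaction, which gives both enantiomers, and any gap between their numbers comes only from the shapes of the structures computed, not from the stereo mark drawn.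

What would one expect of the barriers from that? The forecaster reasoned that the two entries describe one and the same formyl shift. It reasoned that the groups around the reacting atoms could tell the two channels apart in nothing. The forecaster pictured the two transition states as mirror images, or even as one structure, and it expected the products to be equal in energy. Any gap, it thought, would stem only from differently placed hydrogens on oxygen and nitrogen or a differently turned formyl group. The two barriers should therefore coincide.

We look at the saddle points before any energy, and we fix our terms: charges are IAO charges and bond orders are Wiberg bond orders in the IAO basis, at B3LYP-D3(BJ)/def2-SVP on the data set's geometries. On the pair of bonds that carry the formyl group: at the transition state of channel 1, C3-C7 and C5-C3 are about equally far along. On where the saddle points stand between reactant and product: the transition state is central in both channels. The calculation also finds that the two channels are about the same in the mean share of their change in bond order that the two forming and breaking bonds have made, the charge on C5 and the charge on C7, all at the transition state.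

What sets the two pictures apart, then? On how evenly the four bonds share the change, the calculation gives that the synchronicity at the transition state of channel 2, 0.85, is smaller than that at the transition state of channel 1, 0.99. For the migrating carbon it gives 0.20 e on C3 at the transition state of channel 1, and next to it 0.22 e on C3 at the transition state of channel 2.

Now we need energies, and a convention for them: unless something else is named, an energy here is an electronic energy at B3LYP-D3/TZVP in the gas phase, and a barrier is counted from the reactant as the data set optimised it on its own. The energies are the RGD1 data set's own, at B3LYP-D3/TZVP; the set assigned each saddle point to its reaction with a trained classifier and reports no path followed from any of them at a DFT level; bond orders and charges are ours, at B3LYP-D3(BJ)/def2-SVP on the data set's geometries.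

For the two product sides the calculation finds that the reaction energy in electronic energy at B3LYP-D3/TZVP in the gas phase (between the molecules of the two sides, each as the data set optimised it on its own) on channel 1, 22.1 kcal/mol, and that on channel 2, 22.1 kcal/mol, are about the same.

On the two barriers: the blind forecast that the two barriers would come out about the same holds: the barrier in electronic energy at B3LYP-D3/TZVP in the gas phase (above the reactant as the data set optimised it on its own) on channel 1, 68.4 kcal/mol, and that on channel 2, 68.8 kcal/mol, are about the same. As a difference, the barrier in electronic energy at B3LYP-D3/TZVP in the gas phase (above the reactant as the data set optimised it on its own) of channel 2 and that of channel 1 lie 0.4 kcal/mol apart, which counts as about the same. On the pair as a whole, the calculation leaves us with this: channel 1 and channel 2, computed versions of the same reaction, lie too close in barrier to rank.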